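`C=CC[N+:3](=[CH2:6])[O-:8].C[C:7]#[CH:1]>>C=CC[N:3]1[CH2:6][CH:1]=[C:7](C)[O:8]1`

`C=CC[N+:3](=[CH2:6])[O-:8].Br[C:7]#[CH:1]>>C=CC[N:3]1[CH2:6][CH:1]=[C:7](Br)[O:8]1`

The two reactions shown share their class: either one, taken from left to right as drawn, is a 1,3-dipolar cycloaddition of a nitrone to an alkyne.

The methyl member and the bromo member start from the same nitrone, with C6 double-bonded to N3 and O8 on N3; N3 carries the positive charge and O8 the negative one. Its partner on the left-hand side is a terminal alkyne, with C1 as the end that bears hydrogen and C7 as the inner carbon. On the right-hand side of each reaction stands one molecule, a five-membered ring of N3, C6, C1, C7 and O8, with both formal charges gone. Two new bonds close that ring: C6-C1 and O8-C7. C6-N3, double on the left, is single on the right; C1-C7, triple on the left, is double on the right. The one changed group sits on C7, an atom whose bonds change: a methyl group in the methyl member, a bromine atom in the bromo member. On the left it is on the alkyne carbon, on the right on the ring carbon bonded to O8.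

Lower means more negative or less positive, and a lower member is named only where the two differ by more than 1.0 kcal/mol; both reaction energies are defined alike: the difference between the separate, relaxed molecules of the two sides, with the left-hand side subtracted; reactants and products keep the structures optimised at B3LYP-D3(BJ)/def2-SVP, where their harmonic frequencies are computed as well; the reaction energies compared come from the single level B3LYP-D3(BJ)/def2-SVP, for the gas phase; the zero-point-corrected energy of a molecule is its electronic energy together with what its harmonic vibrations hold at absolute zero.

The methyl member has a reaction energy of -51.6 kcal/mol in electronic energy, the bromo member one of -54.8 kcal/mol: a difference of 3.2 kcal/mol, and the bromo member lies lower.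

For the reaction energy in the zero-point-corrected energy the calculation returns -47.3 kcal/mol for the methyl member and -51.1 kcal/mol for the bromo member: a difference of 3.8 kcal/mol, and the bromo member lies lower.

The difference, the bromo member's reaction energy less the methyl member's, is what a formal exchange would cost or give: the bromo member's reaction forwards together with the methyl member's backwards.

The shifts from electronic energy to the zero-point-corrected energy are +4.3 kcal/mol (the methyl member) and +3.7 kcal/mol (the bromo member); with its sign, the difference is -3.2 kcal/mol before and -3.8 kcal/mol after the change, 0.6 kcal/mol apart.

In this class, where 301 pairs of 307 reactions are counted, 0.2 kcal/mol is the median size of a difference's change, 4.0 kcal/mol that of a reaction energy's shift; in eight pairs out of ten the change is 0.4 kcal/mol or less; ranking is possible in electronic energy for 193 pairs: in the zero-point-corrected energy the ranking comes out the same in 187, opposite in none, too close to call in 6; this pair is part of that count.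

Given a further pair from this class, the difference in electronic energy serves as the estimate in the zero-point-corrected energy, to within 0.4 kcal/mol eight times out of ten; of the 193 ranked pairs the ranking survives in 187; single reaction energies are shifted at least twice as much, 4.0 kcal/mol against 0.2 kcal/mol in the median; agreement between the two settings is counted; the accuracy of the harmonic treatment is a separate matter.

This pair: a change of 0.6 kcal/mol in the difference, outside the 0.4 kcal/mol that covers eight pairs in ten; and the bromo member keeps the lower reaction energy from electronic energy to the zero-point-corrected energy.

How often such an estimate holds was counted on some computed cases of the class; for further cases it may hold less often.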